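`F/[CH:9]=[CH:1]/[CH:2]=[CH2:4].COC(=O)[C:8](Br)=[CH2:6]`

Look at the ring of six atoms in which the bonds change: C4, C2, C1, C9, C6 and C8. Let me draw it for you with the bromo member, `F/[CH:9]=[CH:1]/[CH:2]=[CH2:4].COC(=O)[C:8](Br)=[CH2:6]>>COC(=O)[C@@:8]1(Br)[CH2:4][CH:2]=[CH:1][C@H:9](F)[CH2:6]1`. Four of those atoms come from the diene `[CH2:4]=[CH:2]/[CH:1]=[CH:9]/F`, a chain that runs C9, C1, C2, C4. Fluorine sits on C9, and C4 is a methylene end. The other two atoms come from the alkene `[CH2:6]=[C:8](Br)C(=O)OC`. There C6 is a methylene end, and C8 carries the ester group and the bromine.

What has to happen inside that ring? Two bonds form, C4-C8 and C9-C6, and they join the two molecules at both ends of the diene. Nothing breaks outright as drawn. C2-C1 rises to a double bond, and C4-C2, C1-C9 and C8-C6 each drop to a single bond. Count the double bonds with me: three go in, two on the diene and one on the alkene, and one comes out, between C2 and C1. The drawn product is `COC(=O)[C@@:8]1(Br)[CH2:4][CH:2]=[CH:1][C@H:9](F)[CH2:6]1`, a ring of six carbons. In it C8 holds the ester group and the bromine, and C9 holds the fluorine. All four members of this series share that diene, that ring and that list of bond changes.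

Now, what do you swap? The group on C8, and nothing else. Beside the bromo alkene you have the fluoro partner `[CH2:6]=[C:8](F)C(=O)OC`, the chloro partner `[CH2:6]=[C:8](Cl)C(=O)OC` and the hydroxymethyl partner `[CH2:6]=[C:8](CO)C(=O)OC`. Where does that group sit relative to the reacting atoms? It stands directly on a ring atom, on one end of the new bond C4-C8. Go one atom along from C8 and you reach C6, the carbon of the other new bond. Go one atom further and you reach C9, with the fluorine of the diene. The ester group stays on C8 throughout.

How do the members group? Bromo, fluoro and chloro each put a halogen atom straight onto C8. The hydroxymethyl member joins through a carbon, and its oxygen stands one atom further out. In the fluoro member the product has fluorine on two ring atoms, C8 and C9, with C6 between them.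

What is open, then? How high is the barrier for each member? And which other quantity changes from member to member beside it? Let us take these one at a time, starting with the climb. You need the convention for energies here: the level is ωB97M-V/def2-TZVP//B3LYP-D3(BJ)/def2-SVP in the gas phase and the energies are given in electronic energy, unless something else is named; a barrier is counted from the separated molecules.

Set the fluoro and bromo members side by side, and in the calculation the barrier in electronic energy above the separated molecules at ωB97M-V/def2-TZVP//B3LYP-D3(BJ)/def2-SVP in the gas phase for the fluoro member, 18.7 kcal/mol, is higher than that for the bromo member, 17.6 kcal/mol. What about the other two? The barrier in electronic energy above the separated molecules at ωB97M-V/def2-TZVP//B3LYP-D3(BJ)/def2-SVP in the gas phase for the chloro member, 17.9 kcal/mol, and that for the hydroxymethyl member, 17.9 kcal/mol, are about the same. The whole series covers a range of 1.1 kcal/mol between the lowest and the highest value of the barrier in electronic energy above the separated molecules at ωB97M-V/def2-TZVP//B3LYP-D3(BJ)/def2-SVP in the gas phase in the series.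

Now for the reaction energy. Where do the two sides of the reaction lie relative to each other? Begin with a halogen on C8: the calculation arrives at a reaction energy of -50.7 kcal/mol in electronic energy between the separate, relaxed molecules of the two sides at ωB97M-V/def2-TZVP//B3LYP-D3(BJ)/def2-SVP in the gas phase for the bromo member. Next comes a reaction energy of -49.5 kcal/mol in electronic energy between the separate, relaxed molecules of the two sides at ωB97M-V/def2-TZVP//B3LYP-D3(BJ)/def2-SVP in the gas phase for the fluoro member. The third halogen case brings a reaction energy of -49.9 kcal/mol in electronic energy between the separate, relaxed molecules of the two sides at ωB97M-V/def2-TZVP//B3LYP-D3(BJ)/def2-SVP in the gas phase for the chloro member. The group that joins through carbon comes out with a reaction energy of -47.1 kcal/mol in electronic energy between the separate, relaxed molecules of the two sides at ωB97M-V/def2-TZVP//B3LYP-D3(BJ)/def2-SVP in the gas phase for the hydroxymethyl member.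

Let us go to the saddle point itself. How long is each new bond there? Start with the bond at the carbon that carries the varied group. In rising order of the length of C4-C8 at the transition state: the fluoro member, 2.39 Å; the chloro member, 2.45 Å, and the bromo member, 2.46 Å, and the hydroxymethyl member, 2.46 Å, about the same. And the bond at the other end of the ring, at the carbon with the fluorine of the diene? The optimised structures have a C9-C6 distance of 2.08 Å at the transition state of the bromo member and a C9-C6 distance of 2.12 Å at the transition state of the fluoro member. For the remaining two you find a C9-C6 distance of 2.08 Å at the transition state of the chloro member and a C9-C6 distance of 2.11 Å at the transition state of the hydroxymethyl member.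

Distances are one measure, and bond orders give you another. For what comes now, the bond orders are of Wiberg's kind, in the IAO basis, at B3LYP-D3(BJ)/def2-SVP. How far have the new bonds come on average? The two forming bonds have made 34% of their change in bond order on average at the transition state of the bromo member, and the two forming bonds have made 34% of their change in bond order on average at the transition state of the fluoro member. The two forming bonds have made 34% of their change in bond order on average at the transition state of the chloro member, and the two forming bonds have made 33% of their change in bond order on average at the transition state of the hydroxymethyl member. Where on the path does the saddle point stand? The transition state is early in all four members.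

How evenly do the two new bonds change? The saddle points show a synchronicity of 0.74 at the transition state of the bromo member and a synchronicity of 0.74 at the transition state of the chloro member. The other two carry a synchronicity of 0.80 at the transition state of the fluoro member and a synchronicity of 0.77 at the transition state of the hydroxymethyl member.

Which of the two new bonds has come further? Take the bromo case: at the transition state of the bromo member, C4-C8 is less advanced than C9-C6. Turn to chlorine on C8, and at the transition state of the chloro member, C9-C6 is further along than C4-C8. For the group that joins through carbon, the calculation finds that C9-C6 is further along than C4-C8 at the transition state of the hydroxymethyl member.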